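`O=[C:4]=[C:2](Cl)Cl.CC[C:9]#[C:8]c1ccco1`

Notes to self, structures first. C2 carries two chlorines and is double-bonded to C4, and C4 carries the oxygen. In the other molecule C8 and C9 are joined by a triple bond, with a furan ring on C8, attached through a ring carbon next to the ring oxygen, and an ethyl group on C9. The reaction as drawn: `O=[C:4]=[C:2](Cl)Cl.CC[C:9]#[C:8]c1ccco1>>CC[C:9]1=[C:8](c2ccco2)[C:4](=O)[C:2]1(Cl)Cl`.

The step drawn here, read from left to right, is a [2+2] cycloaddition of a ketene with an alkyne to a cyclobutenone.

Partner A is `O=[C:4]=[C:2](Cl)Cl`, which bears C2 and C4, and partner B is `CC[C:9]#[C:8]c1ccco1`, which bears C8 and C9. Reading the drawing: C2-C9 forms and C4-C8 forms. C2-C4 drops to a single bond, and C8-C9 ends as the double bond of the new ring. The drawn product has a four-membered ring. The chlorines, the furan ring, the ethyl group and the oxygen all stay on the atoms that held them at the start.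

Open points to work through: do the two new bonds grow at an even pace, or has one of them come further at the saddle point? Which partner hands electrons to the other? What does it cost to bend each partner into shape? How high is the climb, and where does the step end?

Charges are IAO charges and bond orders are Wiberg bond orders in the IAO basis, at B3LYP-D3(BJ)/def2-SVP.

Start with the geometry. The optimised saddle point has a single imaginary frequency of 207i cm-1 and 2.83 Å for C2-C9 and 1.81 Å for C4-C8 at the transition state. For scale, the product has a C2-C9 distance of 1.51 Å at the product end of the path and a C4-C8 distance of 1.49 Å. The bond orders of the new bonds at the saddle point are C2-C9 with a bond order of 0.09 at the transition state and C4-C8 with a bond order of 0.47. The two old multiple bonds stand at C2-C4 with a bond order of 1.46 and C8-C9 with a bond order of 2.19. In terms of progress, C2-C9 stands at 9% of its change in bond order, and C4-C8 stands at 47% of its change in bond order. So the pace question has its answer: C4-C8 is further along than C2-C9 at the transition state. The step has a synchronicity of 0.32 at the transition state.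

What moves along the reaction coordinate? Of the stretching of the two forming bonds in the imaginary mode, C4-C8 makes up 95%.

Where on the path are we? The two forming bonds have made 28% of their change in bond order on average at the transition state, and the transition state is early.

Now the direction of electron flow. Partner B has given up 0.31 e of charge at the transition state, and partner A has taken up 0.31 e of charge at the transition state. Atom by atom, the carbon bearing the oxygen has a charge of 0.42 e on C4 at the reactant end of the path and a charge of 0.31 e on C4 at the transition state.

On to energies. Energies are given in electronic energy at PBE0-D3(BJ)/def2-TZVP//B3LYP-D3(BJ)/def2-SVP in the gas phase and a barrier is counted from the complex of the two partners, unless something else is named. How high is the climb? The calculation puts it at an 11.0 kcal/mol barrier at PBE0-D3(BJ)/def2-TZVP//B3LYP-D3(BJ)/def2-SVP in the gas phase, in electronic energy, above the complex of the two partners.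

And the cost of bending each partner, set against what they gain from each other? The 24.2 kcal/mol of electronic energy to distort partner A, the 5.6 kcal/mol of electronic energy to distort partner B and the electronic interaction energy of -22.7 kcal/mol between them add up to the barrier of 7.1 kcal/mol in electronic energy above the separated molecules at B3LYP-D3(BJ)/def2-SVP in the gas phase.

Where does the step end? The path closes with a reaction energy of -60.8 kcal/mol at PBE0-D3(BJ)/def2-TZVP//B3LYP-D3(BJ)/def2-SVP in the gas phase, in electronic energy, between the minima at the two ends of the path.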